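Which bonds have to be made and broken in `N[CH:3]=O.O=C1O[NH:5][C:4]1=O>>N[C:3](=O)[NH:5]OC(=O)[CH:4]=O`, and what can its barrier tell me about a next step of the same kind?

C4-H3 and N5-C3 have to form, and C3-H3 and N5-C4 have to break. A carbon-hydrogen bond forms, a carbon-nitrogen bond forms, a carbon-hydrogen bond breaks and a carbon-nitrogen bond breaks: this step and the other members of its class, steps that start from two molecules, taken from a public data set and computed anew, share this pattern of bonds. For the class it counts which bonds change and which of them share an atom, nothing else in the molecules; no member has more than 9 non-hydrogen atoms.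

One molecule is formamide, `N[CH:3]=O`. Its C3 carries an amino group, a doubly bonded oxygen and H3. The other, `O=[C:4]1[NH:5]OC1=O`, is a four-membered ring. N5 bears a hydrogen and is bonded to C4 and to the ring oxygen. C4 is a carbonyl carbon bonded to a second carbonyl carbon, and that carbon closes the ring at the ring oxygen. Neither molecule bears a formal charge. At the saddle point the reacting atoms C3, H3, C4 and N5 form a ring of four atoms. In the product, `N[C:3](=O)[NH:5]OC(=O)[CH:4]=O`, the four-membered ring of the partner is gone and a chain stands in its place. C3 now bears N5 beside its amino group and its oxygen, N5 links C3 to the former ring oxygen, and C4 now bears the former H3 as the carbon of an aldehyde group.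

Counted from the separated molecules: electronic energies, gas phase, geometries from B3LYP-D3(BJ)/def2-SVP throughout. This step's barrier reads 50.3 kcal/mol at B3LYP-D3(BJ)/def2-SVP and 58.9 kcal/mol at ωB97M-V/def2-TZVP, a move by +8.6 kcal/mol. For that change the class's median is +6.6 kcal/mol over 60 steps computed alike; eight of ten lie between +4.9 kcal/mol and +11.8 kcal/mol; this step lies inside that span. What carries over to a next step computed alike is the barrier at B3LYP-D3(BJ)/def2-SVP plus the class's median, with an allowance of 5.2 kcal/mol, as an estimate of the barrier at ωB97M-V/def2-TZVP: it held in eight of ten or more of these steps. Left as it stands, this step's 50.3 kcal/mol at B3LYP-D3(BJ)/def2-SVP lies 8.6 kcal/mol from its barrier at ωB97M-V/def2-TZVP; adding the median gives 56.9 kcal/mol and leaves 2.0 kcal/mol: within the allowance. This step is itself among the 60 steps counted.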